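`c1ccc([N+:6](=[CH2:7])[O-:4])cc1.NC(=O)[CH:8]=[CH2:9]>>NC(=O)[C@@H:8]1[O:4][N:6](c2ccccc2)[CH2:7][CH2:9]1`

`CC[N+:6](=[CH2:7])[O-:4].NC(=O)[CH:8]=[CH2:9]>>CC[N:6]1[CH2:7][CH2:9][C@H:8](C(N)=O)[O:4]1`

Taken from left to right as drawn, the one reaction is a 1,3-dipolar cycloaddition of a nitrone to an alkene and so is the other.

The single change between the two reactions is the group on N6: a phenyl ring in the phenyl member, an ethyl group in the ethyl member. The left-hand side of each reaction holds two molecules. One is the nitrone, where N6 bears a formal positive charge and a double bond to the methylene carbon C7, and O4, bonded to N6, bears a formal negative charge. The other is the alkene, with a double bond between C8 and C9 and the carbamoyl group on C8. The right-hand side of each reaction holds one molecule, a five-membered ring running O4, N6, C7, C9, C8 and back to O4, and it carries no formal charges. The same changes apply to both members. C7-C9 forms and O4-C8 forms, closing the ring. C7-N6 drops to a single bond, and C9-C8 drops to a single bond. The varied group stands directly on N6 on both sides of each reaction. N6 is thus itself an atom whose bonds change: on the left-hand side it is the nitrone nitrogen, and on the right-hand side it is the ring atom between O4 and C7.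

Both reaction energies are defined alike: the difference between the separate, relaxed molecules of the two sides, with the left-hand side subtracted; structures are not part of the comparison: reactants and products are those optimised at B3LYP-D3(BJ)/def2-SVP for both levels; reaction energies are ranked with their signs, the more negative being the lower, and not ranked at 1.0 kcal/mol or less apart; gas phase and electronic energy are common to the four reaction energies.

At B3LYP/def2-SVP the phenyl member shows a reaction energy of -32.5 kcal/mol, the ethyl member one of -28.2 kcal/mol; the phenyl member's reaction energy is the lower of the two, by 4.3 kcal/mol.

For the reaction energy at B3LYP-D3(BJ)/def2-SVP the calculation returns -39.9 kcal/mol for the phenyl member and -34.3 kcal/mol for the ethyl member: a difference of 5.6 kcal/mol, and the phenyl member lies lower.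

The difference, the ethyl member's reaction energy less the phenyl member's, is what a formal exchange would cost or give: the ethyl member's reaction forwards together with the phenyl member's backwards.

From B3LYP/def2-SVP to B3LYP-D3(BJ)/def2-SVP, -7.4 kcal/mol is the shift of the phenyl member's reaction energy and -6.1 kcal/mol that of the ethyl member's; the difference between the two changes by 1.3 kcal/mol, from +4.3 kcal/mol to +5.6 kcal/mol.

Within the class (286 counted pairs from 353 reactions), this change of level shifts a reaction energy by 6.9 kcal/mol and the difference within a pair by 0.7 kcal/mol, median sizes; in eight pairs out of ten the difference changes by at most 1.4 kcal/mol; a lower member is named at B3LYP/def2-SVP in 188 pairs; at B3LYP-D3(BJ)/def2-SVP that member stays lower in 165, gives way in 2, and the call is too close in 21; that count includes this pair.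

If the pair is a new one of this class, the difference at B3LYP/def2-SVP is kept as the estimate at B3LYP-D3(BJ)/def2-SVP, with 1.4 kcal/mol either way covering eight cases out of ten; the lower member stays the lower in 165 of 188 pairs that can be ranked; single reaction energies are shifted at least twice as much, 6.9 kcal/mol against 0.7 kcal/mol in the median; the accuracy of either level is not what these counts test.

This pair's own difference changes by 1.3 kcal/mol between the two settings, within the rule's 1.4 kcal/mol; the phenyl member stays the lower member, at B3LYP/def2-SVP and at B3LYP-D3(BJ)/def2-SVP.

How often such an estimate holds was counted on some computed cases of the class; for further cases it may hold less often.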